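I start with what is drawn. The reactant is `C[C@H]1[CH2:6][N:5]1[CH:8]=[O:9]`, a three-membered ring of one nitrogen and two carbons. N5 carries a formyl group. C8 is the formyl carbon, bonded to H8 and to O9. C6 is the ring carbon next to N5 that holds H6. The other ring carbon carries a methyl group and takes no part. With labels the step is `C[C@@H]1[N:5]([CH:8]=[O:9])[CH2:6]1>>[O+:9]#[C-:8].C[C@@H]1[N:5]=[CH:6]1.[H][H]`.

I list the changes. C6-H6 breaks. C8-H8 breaks. N5-C8 breaks. H6-H8 forms. Three fragments leave: `[C-:8]#[O+:9]`, `C[C@H]1[CH:6]=[N:5]1` and `[H][H]`. In the drawn product C6-N5 rises to a double bond and C8-O9 to a triple bond. The reacting atoms H6, C6, N5, C8 and H8 make a ring of five atoms in the transition state.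

What would one expect from the structures alone? The forecaster reasoned that the new bond between the hydrogens could form only once both carbon-hydrogen bonds were stretched, so it expected a very costly step. It also expected an added cost from placing a double bond inside the small ring. The forecaster argued that the two hydrogens would have to meet at the outset, so that C6-H6 should lengthen before N5-C8 gives way. It pictured the carbon monoxide leaving at the end, so the path should run in two stages. The forecaster thought the hydrogen-hydrogen bond would be largely made at the top, and it expected a late transition state.

Now I walk the path. I fix my conventions. For energies, what follows is electronic energy at B3LYP-D3(BJ)/def2-SVP in the gas phase wherever nothing else is named, with each barrier counted from the minimum at the reactant end of the path. For the bonding, the charges are IAO charges and the bond orders are of Wiberg's kind, in the IAO basis.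

I look at all four changing bonds in the middle of the stretch. There, at 50% of the stretch of the path in which the bonds change the energy at B3LYP-D3(BJ)/def2-SVP is 83.1 kcal/mol, with H6-H8 at 0.95 Å (bond order 0.49), C8-H8 at 1.60 Å (0.36), C6-H6 at 1.51 Å (0.40), N5-C8 at 1.91 Å (0.51).

Where is the top? The calculation answers that the transition state lies at 55% of the stretch of the path in which the bonds change. On its position: the blind forecast that the transition state would be late holds: the transition state is late.

How high is it? This level gives a barrier of 84.0 kcal/mol in electronic energy above the minimum at the reactant end of the path at B3LYP-D3(BJ)/def2-SVP in the gas phase, and the second level gives a barrier of 84.4 kcal/mol in electronic energy above the minimum at the reactant end of the path at ωB97M-V/def2-TZVP//B3LYP-D3(BJ)/def2-SVP in the gas phase. On the height: the blind forecast of 85.0 kcal/mol for the barrier in electronic energy above the minimum at the reactant end of the path at B3LYP-D3(BJ)/def2-SVP in the gas phase came out 1.0 kcal/mol too high, which counts as a hit.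

Next I look past the top, at what still holds the carbonyl carbon to the nitrogen and at the two hydrogens. There, at 76% of the stretch of the path in which the bonds change the energy at B3LYP-D3(BJ)/def2-SVP is 76.4 kcal/mol, with H6-H8 at 0.79 Å (bond order 0.87), C8-H8 at 1.97 Å (0.09), C6-H6 at 2.03 Å (0.07), N5-C8 at 2.06 Å (0.26).

Do the two carbon-hydrogen bonds go as a pair? At this level along the path C8-H8 and C6-H6 change together. And the new bond? At this level along the path C8-H8 and H6-H8 change together.

On the sequence: the blind forecast that C6-H6 would change before N5-C8 along the path has the numbers leaning for it: the bond orders put C6-H6 ahead, though the lead is not wide enough on every measure for a firm call.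

On the shape of the path: the forecast that the path would run in two stages does not hold: the path has a single stage.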